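The starting structure `C[C@H:9]1[CH2:7][C:8](=O)[O:2]1` is a four-membered lactone ring made of O2, C8, C7 and C9. C9 carries a methyl group and is bonded to the ring oxygen O2. C8 is the carbonyl carbon, bonded to O2 on one side and to the methylene carbon C7 on the other. C7 in turn is bonded to C9. A ring of this kind can open across in two ways, each of which takes out one pair of opposite ring bonds and leaves two fragments.

In the loss of a ketene, written `C[C@H:9]1[CH2:7][C:8](=O)[O:2]1>>C[CH:9]=[O:2].O=[C:8]=[CH2:7]`, C7-C9 breaks and O2-C8 breaks. The fragments are `C[CH:9]=[O:2]`, which keeps C9, its methyl group and O2, and `[CH2:7]=[C:8]=O`, which keeps C7 and C8 with the carbonyl oxygen. In the loss of carbon dioxide, written `C[C@@H:9]1[CH2:7][C:8](=O)[O:2]1>>C[CH:9]=[CH2:7].O=[C:8]=[O:2]`, C7-C8 breaks and C9-O2 breaks. Here C9 and C7 stay joined in `C=CC`, while C8 leaves with both oxygen atoms as `O=C=O`. The lactones drawn for the two paths are mirror images, but either enantiomer can take either path. The two ring bonds that survive on a given path are drawn as double bonds in its fragments.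

From the structures alone, the forecaster reasoned that carbon dioxide is a very strongly bound fragment and that its loss should be the thermodynamically better outcome. It reasoned that the bond between C9 and the ring oxygen could stretch ahead of its partner, leaving positive character on C9. The forecaster thought that the methyl group on C9 would stabilise this positive character. For the other path, the forecaster argued that ketene would be a high-energy fragment and that opening the acyl carbon-oxygen bond would sacrifice stabilisation of the ester group. It reasoned that the carbon-carbon bond to be broken there would be stronger and less polarised, so that no comparable help should come from the methyl group. The forecaster expected that the loss of carbon dioxide would have the lower barrier, with a clear gap to the other route.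

For the energies a convention is needed: unless something else is named, an energy here is an electronic energy at ωB97M-V/def2-TZVP on geometries from B3LYP-D3(BJ)/def2-SVP in the gas phase, and a barrier is counted from the reactant at its lowest located minimum. On the question of the two barriers, the blind forecast that the loss of carbon dioxide path would have the lower barrier holds: the barrier in electronic energy above the reactant at its lowest located minimum at ωB97M-V/def2-TZVP//B3LYP-D3(BJ)/def2-SVP in the gas phase on the loss of carbon dioxide path, 41.3 kcal/mol, is lower than that on the loss of a ketene path, 56.8 kcal/mol. The blind forecast of 12.0 kcal/mol for the gap by which the loss of carbon dioxide path would lie below the other, both barriers taken in electronic energy above the reactant at its lowest located minimum at ωB97M-V/def2-TZVP//B3LYP-D3(BJ)/def2-SVP in the gas phase, came out 3.5 kcal/mol too small.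

Each path can now be followed to its saddle point. The optimised structure has 2.32 Å for C7-C9 and 1.70 Å for O2-C8 at the transition state of the loss of a ketene path. For the second path the calculation finds 1.80 Å for C7-C8 and 2.14 Å for C9-O2 at the transition state of the loss of carbon dioxide path. How far these bonds have changed is counted in bond orders, and bond orders are Wiberg bond orders in the IAO basis, at B3LYP-D3(BJ)/def2-SVP. By that count, the mean share of their change in bond order that the two breaking bonds have made at the transition state of the loss of a ketene path, 59%, and that at the transition state of the loss of carbon dioxide path, 60%, are about the same. As to the place of the saddle points along the way, the transition state is central in both paths.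

What remains is how evenly the two breaking bonds of each path share the change. In the calculation, the synchronicity at the transition state of the loss of carbon dioxide path, 0.71, is smaller than that at the transition state of the loss of a ketene path, 0.89. Within the path that releases carbon dioxide, at the transition state of the loss of carbon dioxide path, C7-C8 is less advanced than C9-O2.

The fragments themselves are set against the lactone by the reaction energies: the reaction energy in electronic energy between the separate, relaxed molecules of the two sides at ωB97M-V/def2-TZVP//B3LYP-D3(BJ)/def2-SVP in the gas phase on the loss of a ketene path, 31.4 kcal/mol, is higher than that on the loss of carbon dioxide path, -6.8 kcal/mol. The barriers were also evaluated with the method of the geometries, where the barrier in electronic energy above the reactant at its lowest located minimum at B3LYP-D3(BJ)/def2-SVP in the gas phase on the loss of a ketene path, 52.9 kcal/mol, is higher than that on the loss of carbon dioxide path, 37.1 kcal/mol.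

For the fork as a whole, the barrier in electronic energy above the reactant at its lowest located minimum at ωB97M-V/def2-TZVP//B3LYP-D3(BJ)/def2-SVP in the gas phase of the loss of carbon dioxide path lies 15.5 kcal/mol below that of the loss of a ketene path, and the loss of carbon dioxide path is favoured over the loss of a ketene path, of the paths computed.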